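Student: Which bonds have to be made and which broken to get from left to right in `c1ccc(O[C:6]2=[CH:1][CH2:9][S:5][CH:8]=[CH:3]2)cc1>>c1ccc(O/[C:6](=[CH:3]/[CH:8]=[S:5])[CH:1]=[CH2:9])cc1`?

Tutor: S5-C9 has to break, S5-C8, C9-C1 and C6-C3 each rise to a double bond, and C1-C6 and C3-C8 each drop to a single bond. The step drawn here, read from left to right, is a six-electron ring opening of a 2H-thiopyran, in which the bond from sulfur to the saturated ring carbon breaks, to an open-chain thiocarbonyl compound with a cis middle double bond.

Take the reactant atom by atom. It is a six-membered ring of one sulfur and five carbons. S5 carries single bonds to C8 and C9. C8 and C3 share one ring double bond, C6 and C1 share the other, and a single bond joins C3 to C6. C9 is the methylene carbon with two hydrogens, singly bonded to C1, and C1, C3 and C8 bear one hydrogen each. C6 bears a phenoxy group through its oxygen.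

The product is an open chain of six atoms, running S5, C8, C3, C6, C1, C9. At one end, S5 is a terminal sulfur, double-bonded to C8, which bears one hydrogen. At the other end, C9 is a terminal methylene carbon, double-bonded to C1. C6, inside the chain, is bonded to the phenoxy oxygen, to C1 and to C3.

The comparison is of electronic energies in the gas phase; each reaction energy is taken between the reactant and the product, each at its lowest located minimum; the geometries come from B3LYP-D3(BJ)/def2-SVP and stay the same at both levels. For this step the calculation gives a reaction energy of 14.8 kcal/mol at M06-2X/def2-TZVP and of 16.0 kcal/mol at ωB97M-V/def2-TZVP; that is a shift of +1.2 kcal/mol. Among the 290 steps counted for this class, shifts run from +0.8 kcal/mol to +1.7 kcal/mol in eight cases of ten, with a median of +1.4 kcal/mol; among those counted, this step lies inside that span. For a further step in this class, add 1.4 kcal/mol to its reaction energy at M06-2X/def2-TZVP to estimate the one at ωB97M-V/def2-TZVP; the margin is 0.6 kcal/mol, that span's farthest reach from its median; the margin tells how well the one level can stand in for the other in this class, not how accurate either is. Worked on this step, 14.8 kcal/mol plus 1.4 kcal/mol makes 16.2 kcal/mol; the value computed at ωB97M-V/def2-TZVP is 16.0 kcal/mol, 0.2 kcal/mol away, inside the margin.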